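The reactant `C=[C:1]([CH2:2]N)[N:8]=[C:7]=O` carries three groups on the alkene carbon C1: a terminal methylene group, the isocyanate nitrogen N8, and the aminomethyl carbon C2. N8 is doubly bonded to the isocyanate carbon C7, which in turn bears a doubly bonded oxygen. In the product `C=[C:1]=[N:8][C:7](=O)[CH2:2]N` the aminomethyl group sits on the carbonyl carbon, and the terminal methylene, C1 and N8 make up a cumulated chain. As drawn, C2-C7 forms and C2-C1 breaks. C1-N8 rises to a double bond, and N8-C7 drops to a single bond. The whole change is written `C=[C:1]([N:8]=[C:7]=O)[CH2:2]N>>C=[C:1]=[N:8][C:7](=O)[CH2:2]N`. The reacting atoms C1, N8, C7 and C2 form a ring of four atoms at the transition state.

What would one expect from these structures alone? The forecaster reasoned that an alkyl shift through such a small cyclic arrangement should be electronically unfavourable, so that the barrier should lie above usual pericyclic values. The forecaster argued that the amino group on C2 could feed electron density into C2 as the old bond stretches. It reasoned that C7 would accept the migrating group only slowly, since that carbon would have to rehybridise, so breaking was expected to come before making. The forecaster thought that the cumulated product should be the less stable partner, and it expected a late transition state on that ground. It pictured no intermediate and expected a single stage.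

Following the path requires two conventions. For the energies, barriers are counted from the minimum at the reactant end of the path; unless something else is named they are given in electronic energy, in the gas phase, at B3LYP-D3(BJ)/def2-SVP. For the bonding, the bond orders are of Wiberg's kind, in the IAO basis.

The place to look at in the middle of the stretch is the migrating carbon C2, which stands between its old partner C1 and its new partner C7: at 50% of the stretch of the path in which the bonds change the electronic energy at B3LYP-D3(BJ)/def2-SVP in the gas phase is 88.4 kcal/mol above the minimum at the reactant end of the path, with C2-C7 at 2.27 Å (bond order 0.18), C2-C1 at 2.25 Å (0.39). How do the two bonds of C2 share the path? The blind forecast that C2-C1 would change before C2-C7 along the path holds: along the path C2-C1 changes before C2-C7.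

Where does the top of the path lie, and how high is it? The climb ends in a 93.8 kcal/mol barrier in electronic energy above the minimum at the reactant end of the path at B3LYP-D3(BJ)/def2-SVP in the gas phase. A single-point refinement on the same geometry yields a 94.2 kcal/mol barrier in electronic energy above the minimum at the reactant end of the path at ωB97M-V/def2-TZVP//B3LYP-D3(BJ)/def2-SVP in the gas phase. Regarding the height, the blind forecast of 52.0 kcal/mol for the barrier in electronic energy above the minimum at the reactant end of the path at B3LYP-D3(BJ)/def2-SVP in the gas phase came out 41.8 kcal/mol too low. On the location of the saddle point along the bond changes, the blind forecast that the transition state would be late does not hold: judged by how far the bond changes have come, the transition state is central.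

It remains to ask whether anything interrupts the way between the two ends. The forecast that the path would run in one stage holds: the path has a single stage.

Beyond the saddle point the thing to watch is again C2, now with respect to the carbonyl carbon, and the energy that remains at the close of the stretch: at 99% of the stretch of the path in which the bonds change the electronic energy at B3LYP-D3(BJ)/def2-SVP in the gas phase is 55.0 kcal/mol above the minimum at the reactant end of the path, with C2-C7 at 1.75 Å (bond order 0.83), C2-C1 at 2.53 Å (0.01).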